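Look at the two molecules in `CC(=O)/[C:1](C)=[S+:7]/[O-:6].c1coc([C:2]#[CH:5])n1>>CC(=O)[C@@:1]1(C)[S:7][O:6][CH:5]=[C:2]1c1ncco1`. On the left, C1 carries a methyl group and an acetyl group and is double-bonded to S7, which bears a formal plus charge and holds O6 with its formal minus charge. On the right, the triple bond joins C5, which carries hydrogen, to C2, which carries a five-membered ring with one oxygen and one nitrogen.

The step drawn here, read from left to right, is a 1,3-dipolar cycloaddition of a sulfine (a thiocarbonyl oxide) to an alkyne. This sulfine has two forms, and this step starts from the one with the larger group on carbon across from the oxygen; its barrier and reaction energy count from that form alone.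

What changes? Two bonds form, C1-C2 and O6-C5, and they close a ring of five atoms: C1, C2, C5, O6 and S7. C1-S7 drops to a single bond, and C2-C5 is drawn double in the product. So how high is the barrier of this step, and what happens to that figure as you change the kind of energy?

Before any number, fix the frame: the setting, unless another is named: electronic energy, ωB97M-V/def2-TZVP//B3LYP-D3(BJ)/def2-SVP, the gas phase, with a barrier measured from the separated molecules. The calculation gives a barrier that comes to 22.5 kcal/mol in electronic energy above the separated molecules at ωB97M-V/def2-TZVP//B3LYP-D3(BJ)/def2-SVP in the gas phase.

Is that the barrier? It is one way of quoting this saddle point. Walk with me through the others.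

Start with zero-point energy, and you have a barrier that comes to 23.7 kcal/mol in electronic energy with zero-point energy above the separated molecules at ωB97M-V/def2-TZVP//B3LYP-D3(BJ)/def2-SVP in the gas phase. At B3LYP-D3(BJ)/def2-SVP in the gas phase, electronic energy with zero-point energy in place of electronic energy raises the barrier, counted from the separated molecules, by 1.2 kcal/mol.

What is the enthalpy of activation? It is the difference in heat content between the saddle point and the separated molecules, with zero-point and thermal energy included.

For this step, enthalpy brings you to a barrier that comes to 23.0 kcal/mol in enthalpy above the separated molecules at ωB97M-V/def2-TZVP//B3LYP-D3(BJ)/def2-SVP in the gas phase. At B3LYP-D3(BJ)/def2-SVP in the gas phase, enthalpy in place of electronic energy moves the barrier, counted from the separated molecules, by 0.5 kcal/mol: the two values count as about the same.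

Now go on to free energy, where you find a barrier that comes to 37.5 kcal/mol in free energy (harmonic, 1 atm) above the separated molecules at ωB97M-V/def2-TZVP//B3LYP-D3(BJ)/def2-SVP in the gas phase. At B3LYP-D3(BJ)/def2-SVP in the gas phase, free energy (harmonic, 1 atm) in place of electronic energy raises the barrier, counted from the separated molecules, by 15.0 kcal/mol.

What about the low modes? Treat them apart and you have a barrier that comes to 38.0 kcal/mol in free energy (low modes after Grimme, 1 atm) above the separated molecules at ωB97M-V/def2-TZVP//B3LYP-D3(BJ)/def2-SVP in the gas phase.

And the standard state? Switch it, and the harmonic free energy gives a barrier that comes to 35.6 kcal/mol in free energy (harmonic, 1 M) above the separated molecules at ωB97M-V/def2-TZVP//B3LYP-D3(BJ)/def2-SVP in the gas phase. With both changes in place, you arrive at a barrier that comes to 36.1 kcal/mol in free energy (low modes after Grimme, 1 M) above the separated molecules at ωB97M-V/def2-TZVP//B3LYP-D3(BJ)/def2-SVP in the gas phase.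

Where does the step lead? The step has a reaction energy that comes to -46.8 kcal/mol in electronic energy between the minima at the two ends of the path at ωB97M-V/def2-TZVP//B3LYP-D3(BJ)/def2-SVP in the gas phase. It shows a reaction energy that comes to -54.2 kcal/mol in electronic energy between the minima at the two ends of the path at B3LYP-D3(BJ)/def2-SVP in the gas phase.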